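`C[N+:1](C)([O-:2])[CH2:7]/[CH:9]=[CH:6]/c1ccc(F)cc1`

Bonds to make and break: C6-O2 and C7-N1, in `C[N+:1](C)([O-:2])[CH2:7]/[CH:9]=[CH:6]/c1ccc(F)cc1>>C[N:1](C)[O:2][C@H:6](c1ccc(F)cc1)[CH:9]=[CH2:7]`. As drawn, from left to right, this step is a [2,3]-Meisenheimer rearrangement of an allylic amine oxide.

Left side first. It is one neutral molecule with separated formal charges: plus on N1, minus on O2. Two methyl groups sit on N1. The third carbon on N1 is the methylene carbon C7, the start of an allyl chain whose double bond lies between C9 and C6, drawn trans. A fluorophenyl ring sits on C6, with the fluorine para to the chain.

Right side: a hydroxylamine derivative, with both formal charges gone. C6-O2 is the new bond, joining the oxygen to the ring-bearing carbon at the other end of the allyl chain. O2 ends up between N1 and C6, bonded to each by a single bond. C7-N1 breaks, and C7 becomes a methylene end. C6-C9 drops to a single bond and C9-C7 rises to a double bond. A vinyl group, C9 and C7, now stands on C6. C6 is a stereocentre on this side, drawn with a defined configuration; the left side of the drawing has no stereocentre.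

A reaction energy here is the product side's energy less the reactant side's, taken between the reactant and the product, each at its lowest located minimum; a single level serves throughout, B3LYP-D3(BJ)/def2-SVP in the gas phase, for geometries and harmonic frequencies too; throughout this class one molecule becomes another. For this step the calculation gives a reaction energy of -12.4 kcal/mol in electronic energy and of -13.4 kcal/mol with zero-point energy: its correction is -1.0 kcal/mol. With the count of molecules unchanged no vibration is won from free motion or lost to it; each vibration holds zero-point energy even at absolute zero, and the correction comes from how stiff the vibrations are on either side. Taking every class together, over 14,077 computed steps in which one molecule becomes another, none larger than 26 non-hydrogen atoms, the median of the corrections is 0.0 kcal/mol and four in five fall between -0.9 kcal/mol and +1.8 kcal/mol; a step of an unknown class can go by its electronic reaction energy alone, give or take 1.8 kcal/mol. Among 33 counted steps of this class the median correction is -0.7 kcal/mol; -1.0 kcal/mol to -0.1 kcal/mol holds four in five; this step lies at the lower end of that range. The class's rule gives a further step's reaction energy with zero-point energy as its electronic reaction energy less 0.7 kcal/mol, give or take 0.6 kcal/mol (how far that range reaches from its median); the margins told here describe the correction's spread, not the reaction energy's accuracy. Here the rule by the count of molecules leaves -12.4 kcal/mol as it stands, and the calculation gives -13.4 kcal/mol: a gap of 1.0 kcal/mol, inside that rule's margin of 1.8 kcal/mol. Worked with the class's median, -12.4 kcal/mol less 0.7 kcal/mol comes to -13.1 kcal/mol, 0.3 kcal/mol from the computed -13.4 kcal/mol, inside the class's margin of 0.6 kcal/mol; the nearer estimate is the class's.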